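Groups at the reacting atoms, as drawn in `C[C-:5]([N+:3](CC#N)=[CH2:1])[CH:7]=[C:4](C)[CH3:6]>>C/[C:5]([N:3](CC#N)[CH3:1])=[CH:7]/[C:4](C)=[CH2:6]`: N3 bears the positive charge and a cyanomethyl group, and C1 is a methylene end double-bonded to it. C5 bears the negative charge and a methyl group, and is bonded to N3 and C7. C7 carries one hydrogen and is double-bonded to C4, which holds two methyl groups; one of these is C6, the carbon that carries H6. As drawn, from left to right, this step is a [1,6] shift of hydrogen from a methyl group, cis to the dipole on the far carbon of the vinyl group, to the methylene end of a vinyl azomethine ylide, giving an N-methyl-1-aminodiene. Along the bonds, C6 and C1 are linked through C4, C7, C5 and N3. H6-C6 breaks and H6-C1 forms. C6-C4 rises to a double bond, and so does C7-C5. C4-C7 drops to a single bond, and N3-C1 drops to a single bond as well. The product carries no formal charges: N3 is a neutral amine nitrogen bearing the new methyl group C1, and a new diene runs from the methylene end C6 through C4 and C7 to C5, which holds N3. The geometries come from B3LYP-D3(BJ)/def2-SVP; the barriers, electronic energies in the gas phase, count from the reactant at its lowest located minimum. From B3LYP-D3(BJ)/def2-SVP to ωB97M-V/def2-TZVP this step's barrier goes from 5.6 kcal/mol to 8.3 kcal/mol: by +2.7 kcal/mol. Computed alike, 127 steps of its class show a median move of +2.3 kcal/mol; eight of ten are found in the span from +1.2 kcal/mol to +3.3 kcal/mol: this step lies inside that span. On a next step computed alike the B3LYP-D3(BJ)/def2-SVP barrier and the class's median together estimate the barrier that ωB97M-V/def2-TZVP would give, allowance 1.1 kcal/mol: the sum lay that near in eight of ten or more of the steps counted. Left as it stands, this step's 5.6 kcal/mol at B3LYP-D3(BJ)/def2-SVP lies 2.7 kcal/mol from its barrier at ωB97M-V/def2-TZVP; after the median is added the sum, 7.9 kcal/mol, stands 0.4 kcal/mol away, within the allowance. This step belongs to the 127 steps counted.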